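In `F/[CH:6]=[CH:1]/[CH:4]=[CH2:2].C1CC([CH:8]=[O:7])C1>>F[C@@H:6]1[CH:1]=[CH:4][CH2:2][C@H:8](C2CCC2)[O:7]1`, fluorine stands on C6, one end of the diene, and the other end, C2, is a methylene end. The aldehyde carbon C8 bears the cyclobutyl group and is double-bonded to O7.

As drawn, from left to right, this step is a hetero-Diels-Alder reaction of a diene with a heterodienophile.

Two bonds form, C2-C8 and C6-O7. C4-C1 rises to a double bond. C2-C4 drops to a single bond, C1-C6 drops to a single bond, and C8-O7 drops to a single bond. The drawn product holds a six-membered ring with one oxygen in it.

The forecaster reasoned that the alkyl aldehyde had no strong electron-withdrawing group to lower its accepting orbital. It thought that fluorine at a diene terminus would deactivate weakly by induction and donate a little through its lone pairs. Neither partner should be strongly polarized toward the other. The forecaster concluded that the barrier would lie somewhat above that of the parent diene with a simple aldehyde. The forecaster expected an exothermic reaction from two pi bonds traded for two sigma bonds. The forecaster mistakenly judged that the carbonyl pi bond would be the weaker one lost, though it is stronger than a carbon-carbon pi bond.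

Unless something else is named, an energy here is an electronic energy at ωB97M-V/def2-TZVP on geometries from B3LYP-D3(BJ)/def2-SVP in the gas phase and a barrier is counted from the separated molecules. The calculation places the saddle point at a barrier that comes to 21.6 kcal/mol above the separated molecules, in electronic energy at ωB97M-V/def2-TZVP//B3LYP-D3(BJ)/def2-SVP in the gas phase. The blind forecast of 27.0 kcal/mol for the barrier in electronic energy above the separated molecules at ωB97M-V/def2-TZVP//B3LYP-D3(BJ)/def2-SVP in the gas phase was 5.4 kcal/mol too high.

The same saddle point can be quoted in other kinds of energy. Next comes a barrier that comes to 23.8 kcal/mol above the separated molecules, in electronic energy with zero-point energy at ωB97M-V/def2-TZVP//B3LYP-D3(BJ)/def2-SVP in the gas phase. Enthalpy shows a barrier that comes to 22.7 kcal/mol above the separated molecules, in enthalpy at ωB97M-V/def2-TZVP//B3LYP-D3(BJ)/def2-SVP in the gas phase.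

The free energy of activation is the difference in free energy between the transition state and the starting state, at a stated temperature and standard state.

The harmonic treatment yields a barrier that comes to 37.3 kcal/mol above the separated molecules, in free energy (harmonic, 1 atm) at ωB97M-V/def2-TZVP//B3LYP-D3(BJ)/def2-SVP in the gas phase. Treating the low modes after Grimme yields a barrier that comes to 37.7 kcal/mol above the separated molecules, in free energy (low modes after Grimme, 1 atm) at ωB97M-V/def2-TZVP//B3LYP-D3(BJ)/def2-SVP in the gas phase. The change of standard state brings a barrier that comes to 35.5 kcal/mol above the separated molecules, in free energy (harmonic, 1 M) at ωB97M-V/def2-TZVP//B3LYP-D3(BJ)/def2-SVP in the gas phase. With the low modes after Grimme, that standard state brings a barrier that comes to 35.8 kcal/mol above the separated molecules, in free energy (low modes after Grimme, 1 M) at ωB97M-V/def2-TZVP//B3LYP-D3(BJ)/def2-SVP in the gas phase.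

A second starting point is the complex of the two molecules, the minimum at the reactant end of the path. From that minimum the calculation has a barrier that comes to 23.7 kcal/mol above the complex of the two partners, in electronic energy at ωB97M-V/def2-TZVP//B3LYP-D3(BJ)/def2-SVP in the gas phase. The same zero carries a barrier that comes to 27.5 kcal/mol above the complex of the two partners, in free energy (low modes after Grimme, 1 atm) at ωB97M-V/def2-TZVP//B3LYP-D3(BJ)/def2-SVP in the gas phase.

The distance between the two zeros is a question of its own. Counted from the complex of the two partners the barrier in electronic energy at B3LYP-D3(BJ)/def2-SVP in the gas phase is 4.3 kcal/mol higher than counted from the separated molecules. The depth of the complex is no sharp number here: in a double-zeta basis close partners borrow each other's basis functions, and that lowers both the complex and the transition state by a few kcal/mol against the separated molecules.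

The last question is where the step leads. The blind forecast of -23.0 kcal/mol for the reaction energy in electronic energy between the separate, relaxed molecules of the two sides at ωB97M-V/def2-TZVP//B3LYP-D3(BJ)/def2-SVP in the gas phase was 12.9 kcal/mol too high. The step has a reaction energy that comes to -35.9 kcal/mol between the separate, relaxed molecules of the two sides, in electronic energy at ωB97M-V/def2-TZVP//B3LYP-D3(BJ)/def2-SVP in the gas phase. The path has a reaction energy that comes to -33.8 kcal/mol between the minima at the two ends of the path, in electronic energy at ωB97M-V/def2-TZVP//B3LYP-D3(BJ)/def2-SVP in the gas phase. The same path shows a reaction energy that comes to -30.6 kcal/mol between the minima at the two ends of the path, in electronic energy at B3LYP-D3(BJ)/def2-SVP in the gas phase.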